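`C=C[N:7]=[N+:2]=[N-:6].Clc1ccc([C:5]#[CH:8])cc1`

Look first at what sits on the reacting atoms, as drawn. In the azide, a vinyl group stands on N7, N2 lies in the middle of the chain, and N6 is the terminal nitrogen. In the alkyne, C5 bears a chlorophenyl ring, and C8 bears a hydrogen. You can see formal charges as well: plus on N2, minus on N6. Here is the step, written out with its labels: `C=C[N:7]=[N+:2]=[N-:6].Clc1ccc([C:5]#[CH:8])cc1>>C=C[n:7]1[n:2][n:6][c:5](-c2ccc(Cl)cc2)[cH:8]1`. The step drawn here, read from left to right, is a 1,3-dipolar cycloaddition of an azide to an alkyne.

Now read the drawing from left to right with me. Two bonds form, N7-C8 and N6-C5. You will notice that the two ends of the azide differ, and that the two ends of the triple bond differ as well; the drawing pairs N7 with C8 and N6 with C5. The product side carries a five-membered ring. On that ring the vinyl group remains on N7, the chlorophenyl ring remains on C5, and C8 keeps its hydrogen. The formal charges of the azide are gone from the drawing of the product. The vinyl double bond and the chlorine stand unchanged on both sides, so your eye can stay on the ring atoms.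

We need two conventions for the walk along the path. Keep in mind that what follows is electronic energy at B3LYP-D3(BJ)/def2-SVP in the gas phase, with each barrier counted from the complex of the two partners, wherever nothing else is named. Keep in mind, too, that bond orders are Wiberg bond orders in the IAO basis and charges are IAO charges.

Take N7 and C8, then N6 and C5. How far apart do these pairs stand on the path? Once 3% of the stretch of the path in which the bonds change lies behind, the electronic energy at B3LYP-D3(BJ)/def2-SVP in the gas phase has come to 13.9 kcal/mol above the complex of the two partners; N7-C8 measures 2.42 Å (bond order 0.08), N6-C5 measures 2.60 Å (0.07).

Now turn to the saddle point itself, the top of your climb. Where does the transition state lie? 32% of the stretch of the path in which the bonds change lies before the transition state. Judged by how far the bond changes have come at the transition state, 22% on average (under 40% early, over 60% late), the transition state is early; the per cent of the stretch says where it lies on the way, which is another measure. How high does it stand? The calculation gives a barrier of 19.2 kcal/mol in electronic energy above the complex of the two partners at B3LYP-D3(BJ)/def2-SVP in the gas phase, and right beside it stands a barrier of 24.1 kcal/mol in electronic energy above the complex of the two partners at ωB97M-V/def2-TZVP//B3LYP-D3(BJ)/def2-SVP in the gas phase. The path has a single stage.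

Where do N7 and C8, and N6 and C5, stand on the other side of the saddle point? Once 76% of the stretch of the path in which the bonds change lies behind, the electronic energy at B3LYP-D3(BJ)/def2-SVP in the gas phase has come to 15.4 kcal/mol below the complex of the two partners; N7-C8 measures 1.71 Å (bond order 0.90), N6-C5 measures 1.66 Å (0.94). The point at 76% of that stretch is not the path's end: its energy stands 53.0 kcal/mol above the minimum at the product end of the path. The step as drawn carries a reaction energy of -68.4 kcal/mol in electronic energy between the minima at the two ends of the path at B3LYP-D3(BJ)/def2-SVP in the gas phase.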